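We begin with the ring of atoms in which the bonds change, and to see that ring we put the whole reaction on the board: `COC(OC)/[CH:6]=[CH:7]\[CH2:5][O:4][C:1]#[N:3]>>COC(OC)[C@@H:6]([CH:7]=[CH2:5])[N:3]=[C:1]=[O:4]`. Let us walk round the labels: N3, C1, O4, C5, C7, C6, and from C6 across to N3. At the saddle point these reacting atoms form a ring of six atoms. On the left, C5 is a methylene carbon bonded to O4, O4 is bonded to C1, and C1 carries N3 by a triple bond. C7 and C6 share the double bond of the chain, and C6 is attached to the carbon that bears the two methoxy groups.

Now we read across to the right. N3-C6 is the new bond, and O4-C5 is lost. C1-O4 rises to a double bond, and so does C5-C7. C7-C6 drops to a single bond. N3-C1 is triple on the left and double on the right.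

As drawn, from left to right, this step is a [3,3]-sigmatropic rearrangement of an allylic cyanate or thiocyanate to an isocyanate or isothiocyanate.

The saddle point and the minima on both sides are optimised at B3LYP-D3(BJ)/def2-SVP, and each other level here is a single point on those geometries. So we have two questions for the board. How high is the saddle point above the reactant, and how far does that number differ from level to level? We also ask what each level gives for the reaction energy.

The level is B3LYP-D3(BJ)/def2-SVP in the gas phase, the energies are given in electronic energy and a barrier is counted from the reactant at its lowest located minimum, unless something else is named. We start where the structures are optimised, and there the calculation has a barrier that comes to 17.0 kcal/mol in electronic energy above the reactant at its lowest located minimum at B3LYP-D3(BJ)/def2-SVP in the gas phase. For the whole step we write down a reaction energy of -30.8 kcal/mol in electronic energy between the reactant and the product, each at its lowest located minimum at B3LYP-D3(BJ)/def2-SVP in the gas phase.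

Next we keep the basis set and leave out the dispersion term. This single point brings a barrier that comes to 19.2 kcal/mol in electronic energy above the reactant at its lowest located minimum at B3LYP/def2-SVP//B3LYP-D3(BJ)/def2-SVP in the gas phase. Beside it we note a reaction energy of -30.0 kcal/mol in electronic energy between the reactant and the product, each at its lowest located minimum at B3LYP/def2-SVP//B3LYP-D3(BJ)/def2-SVP in the gas phase. At B3LYP-D3(BJ)/def2-SVP, in electronic energy, the D3(BJ) dispersion term lowers the barrier, counted from the reactant at its lowest located minimum, by 2.2 kcal/mol.

Now we change the basis set and keep everything else. On the board goes a barrier that comes to 17.9 kcal/mol in electronic energy above the reactant at its lowest located minimum at B3LYP/6-31G(d)//B3LYP-D3(BJ)/def2-SVP in the gas phase. The whole step comes out with a reaction energy of -26.6 kcal/mol in electronic energy between the reactant and the product, each at its lowest located minimum at B3LYP/6-31G(d)//B3LYP-D3(BJ)/def2-SVP in the gas phase. With B3LYP-D3(BJ)/def2-SVP as the reference, B3LYP/6-31G(d)//B3LYP-D3(BJ)/def2-SVP moves the barrier, counted from the reactant at its lowest located minimum, by no more than 0.9 kcal/mol, in electronic energy in the gas phase: the two values count as about the same.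

Last, we take another functional on that same basis set. Here we find a barrier that comes to 24.9 kcal/mol in electronic energy above the reactant at its lowest located minimum at M06-2X/6-31G(d)//B3LYP-D3(BJ)/def2-SVP in the gas phase. The whole step now has a reaction energy of -25.5 kcal/mol in electronic energy between the reactant and the product, each at its lowest located minimum at M06-2X/6-31G(d)//B3LYP-D3(BJ)/def2-SVP in the gas phase. With B3LYP-D3(BJ)/def2-SVP as the reference, M06-2X/6-31G(d)//B3LYP-D3(BJ)/def2-SVP gives a barrier, counted from the reactant at its lowest located minimum, that is 7.9 kcal/mol higher, in electronic energy in the gas phase.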